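`O[CH:9]1[N:2]=[N:1][NH:8][NH:3]1`

I start with the ring where everything happens. The reacting atoms C9, N2, N1, N8 and N3 form a ring of five atoms at the saddle point. The reactant is `O[CH:9]1[N:2]=[N:1][NH:8][NH:3]1`. C9 carries the hydroxyl group and is bonded to N2 and to N3. N2 and N1 share a double bond as drawn. N8 and N3 each carry a hydrogen.

Now I look at the products, `[H]/[N:3]=[CH:9]\O` and `[N+:1](=[N-:2])=[NH:8]`. C9 and N3 stay joined in one fragment. N2, N1 and N8 stay joined in the other. So the drawn ring has to open at two places. C9-N2 breaks. N8-N3 breaks. C9-N3 rises to a double bond. N8-N1 rises to a double bond. That is the whole step: one molecule in, two molecules out.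

I commit to that reading and turn to the energies. One convention before any number: energies are given in electronic energy at B3LYP-D3(BJ)/def2-SVP in the gas phase, unless something else is named, and a barrier is counted from the minimum at the reactant end of the path. The saddle point and the minima on both sides were optimised at B3LYP-D3(BJ)/def2-SVP; every other level is a single point on those structures.

How high is the barrier at the geometry's own level? What do the other two levels give for it? What does the dispersion term do to it?

I take the barriers level by level, and the barrier in electronic energy above the minimum at the reactant end of the path in the gas phase, always with the saddle point and the minima on both sides as optimised at B3LYP-D3(BJ)/def2-SVP, comes to 28.0 kcal/mol at B3LYP-D3(BJ)/def2-SVP, 28.2 kcal/mol at B3LYP/def2-SVP and 35.6 kcal/mol at M06-2X/def2-TZVP.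

Next the reaction energies, in the same order of levels. For the geometry's own level the calculation yields a reaction energy of -15.6 kcal/mol in electronic energy between the minima at the two ends of the path at B3LYP-D3(BJ)/def2-SVP in the gas phase. With the dispersion term left out I get a reaction energy of -17.3 kcal/mol in electronic energy between the minima at the two ends of the path at B3LYP/def2-SVP//B3LYP-D3(BJ)/def2-SVP in the gas phase. The third level returns a reaction energy of -10.3 kcal/mol in electronic energy between the minima at the two ends of the path at M06-2X/def2-TZVP//B3LYP-D3(BJ)/def2-SVP in the gas phase.

Now the shifts against the geometry's own level. As for dispersion, at B3LYP-D3(BJ)/def2-SVP, in electronic energy, the D3(BJ) dispersion term moves the barrier, counted from the minimum at the reactant end of the path, by 0.2 kcal/mol, which counts as about the same. Then the change of level: going from B3LYP-D3(BJ)/def2-SVP to M06-2X/def2-TZVP//B3LYP-D3(BJ)/def2-SVP, in electronic energy in the gas phase, raises the barrier, counted from the minimum at the reactant end of the path, by 7.6 kcal/mol.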